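Each molecule carries a halogen on the carbon next to its central ketene carbon: `O=[C:3]=[CH:4]F.O=[C:7]=[CH:8]Br>>O=[C:3]1[C@@H:4](F)[C:7](=O)[C@H:8]1Br`. As drawn, from left to right, this step is a [2+2] cycloaddition of two ketenes to a cyclobutane-1,3-dione. Fluoroketene, `O=[C:3]=[CH:4]F`, has C3 doubly bonded to oxygen and to C4, and C4 bears fluorine and one hydrogen. Bromoketene, `O=[C:7]=[CH:8]Br`, has C7 doubly bonded to oxygen and to C8, and C8 bears bromine and one hydrogen. C4-C7 forms between the fluorine-bearing carbon of fluoroketene and the central carbon of bromoketene. C3-C8 forms between the central carbon of fluoroketene and the bromine-bearing carbon of bromoketene. C4-C3 drops to a single bond, and C8-C7 drops to a single bond. In the product, `O=[C:3]1[C@@H:4](F)[C:7](=O)[C@H:8]1Br`, C3 and C7 are carbonyl carbons, and C4 and C8, each bonded to both of them, are drawn as stereocentres. The geometries are those optimised in the gas phase, and a solvent model enters by single-point energies on them; every barrier is taken from the separated molecules; the level is B3LYP-D3(BJ)/def2-SVP throughout, and the kind of energy is electronic. The barrier of this step is 7.0 kcal/mol in the gas phase, 4.6 kcal/mol in a conductor-like polarizable continuum model of toluene, and the shift is -2.4 kcal/mol. Across the 51 steps counted in this class, eight of ten shifts lie from -3.5 kcal/mol to -1.7 kcal/mol, around a median of -2.5 kcal/mol; this step, itself not counted, lies within that span. Where a further step of this class comes in, take 2.5 kcal/mol off its barrier in the gas phase to estimate the one in the conductor-like model of toluene; the margin that goes with the estimate is 1.0 kcal/mol (so far does the span reach from its median); the margin is on the shift alone, not on how true the continuum model is. For the step at hand, 7.0 kcal/mol less 2.5 kcal/mol gives 4.5 kcal/mol; the calculation in the conductor-like model of toluene gives 4.6 kcal/mol, so that 0.1 kcal/mol lies between the two, inside the margin; without the 2.5 kcal/mol of the rule the gap is 2.4 kcal/mol.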